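Student: When `[CH2-]/[N+](C)=C/C#N` meets `C=CC(N)=O`, what actually happens to the bonds on the way to the ring, and how high is the hill?

Tutor: Start with the bonds that have to be made. Written with labels, the reaction is `C/[N+:5]([CH2-:7])=[CH:9]\C#N.NC(=O)[CH:8]=[CH2:1]>>C[N:5]1[CH2:7][C@H:8](C(N)=O)[CH2:1][C@@H:9]1C#N`. C9-C1 forms, and C7-C8 forms. Nothing is marked as breaking. Now read the partners. In `C/[N+:5]([CH2-:7])=[CH:9]\C#N`, N5 carries the formal positive charge and a methyl group. On one side of it stands the methylene carbon C7 with the formal negative charge, on the other C9, which bears the cyano group. In `NC(=O)[CH:8]=[CH2:1]`, C1 is the methylene end of the alkene, and C8 is the carbon that bears the amide group. C9 goes to C1 and C7 goes to C8, so a ring closes through N5. The product `C[N:5]1[CH2:7][C@H:8](C(N)=O)[CH2:1][C@@H:9]1C#N` is a five-membered ring with one nitrogen in it. In the drawn structures C1-C8 drops to a single bond, and so does N5-C9. The arrangement at the transition state is endo, with the amide carbonyl group s-cis to the reacting C1-C8 double bond.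

That leaves several things open. How long are the two new contacts at the reactant end of the path? Where on the path does the top of the hill lie? How high is it? Does the path have a resting place on the way? And where do the atoms stand at the product end?

Two conventions are needed for what comes. For energies: unless something else is named, an energy here is an electronic energy at B3LYP-D3(BJ)/def2-SVP in the gas phase, and a barrier is counted from the complex of the two partners. For the bonds: charges are IAO charges and bond orders are Wiberg bond orders in the IAO basis.

Look now at the reactant end, and there at the two carbon-carbon contacts. In the calculation, 1% into the stretch of the path in which the bonds change, the electronic energy at B3LYP-D3(BJ)/def2-SVP in the gas phase stands at 0.5 kcal/mol above the complex of the two partners; C9-C1 is 2.63 Å long (bond order 0.12), C7-C8 is 2.77 Å long (0.09).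

Next, the top of the hill. As for its place, the transition state lies at 29% of the stretch of the path in which the bonds change. Judged by how far the bond changes have come, the transition state is early. The computed path has a barrier of 2.1 kcal/mol in electronic energy above the complex of the two partners at B3LYP-D3(BJ)/def2-SVP in the gas phase. Recomputing the energy on the same geometries yields a barrier of 2.6 kcal/mol in electronic energy above the complex of the two partners at ωB97M-V/def2-TZVP//B3LYP-D3(BJ)/def2-SVP in the gas phase.

Is there a resting place between the two ends? On that point, the path runs in one stage.

How does each new bond move through its change? For the bond at the cyano-bearing carbon, C9-C1 reaches half of its change at 48% of the stretch of the path in which the bonds change. For the bond at the amide-bearing carbon, C7-C8 reaches half of its change at 56% of that stretch.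

What remains is the product end. Look once again at the same two distances and their bond orders, and at the energy that goes with them. Here 98% into the stretch of the path in which the bonds change, the electronic energy at B3LYP-D3(BJ)/def2-SVP in the gas phase stands at 36.1 kcal/mol below the complex of the two partners; C9-C1 is 1.63 Å long (bond order 0.92), C7-C8 is 1.72 Å long (0.88).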